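`C[Si](C)(C)C[C:4]1=[CH:7][CH2:2][N:5]=[N:8][C@H:3]1C>>C[Si](C)(C)C/[C:4](=[CH:3]/C)[CH:7]=[CH2:2].[N:8]#[N:5]`

`C[C@H:3]1[N:8]=[N:5][CH2:2][CH:7]=[C:4]1F>>C/[CH:3]=[C:4](/F)[CH:7]=[CH2:2].[N:8]#[N:5]`

The two reactions drawn here belong to one class: read from left to right, each is a retro-Diels-Alder loss of dinitrogen from a 3,6-dihydropyridazine to a diene.

The ring skeleton and the atom labels are the same in both reactions, the (trimethylsilyl)methyl member and the fluoro member alike. Each reactant is a six-membered ring that holds two adjacent nitrogen atoms. Going round the ring, the atoms run C2, N5, N8, C3, C4, C7 and back to C2. N5-N8 is drawn as a double bond, and so is C4-C7; C2 is a methylene carbon, and C3 is a stereocentre that carries a methyl group and one hydrogen. Two bonds break, C3-N8 and C2-N5, and these are the two ring bonds to nitrogen. C3-C4 rises to a double bond, C7-C2 rises to a double bond, and C4-C7 drops to a single bond. N5-N8 rises to a triple bond. The one group that is changed stands on C4: a (trimethylsilyl)methyl group in the (trimethylsilyl)methyl member, a fluoro group in the fluoro member. C4 holds neither of the breaking bonds; it is a ring carbon bonded directly to C3, one end of C3-N8. The products of each reaction are dinitrogen, from N5 and N8, and an open-chain diene with the carbon chain C2, C7, C4, C3, which keeps the methyl group on C3 and the changed group on C4.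

All barriers here are electronic energies from one level, B3LYP-D3(BJ)/def2-SVP; the energies in both media rest on the geometries optimised in the gas phase; the zero of both barriers is the reactant at its lowest located minimum; which barrier is the lower is said only for gaps over 1.0 kcal/mol. In the gas phase the calculation gives 13.0 kcal/mol for the (trimethylsilyl)methyl member and 12.2 kcal/mol for the fluoro member: 0.8 kcal/mol apart, and so too close to call. The (trimethylsilyl)methyl member comes to a barrier of 15.3 kcal/mol in a conductor-like polarizable continuum model of acetonitrile, the fluoro member to one of 14.0 kcal/mol; the fluoro member's is the lower by 1.3 kcal/mol. Going from the gas phase to the conductor-like model of acetonitrile, the barrier of the (trimethylsilyl)methyl member moves by +2.3 kcal/mol, that of the fluoro member by +1.8 kcal/mol: the gap (the fluoro member's barrier less the (trimethylsilyl)methyl member's) goes from -0.8 kcal/mol to -1.3 kcal/mol and so moves by 0.5 kcal/mol. Among 315 counted pairs that 253 reactions of the class form, a single barrier moves by a median of 1.9 kcal/mol, the gap of a pair by a median of 0.4 kcal/mol, signs left aside; eight of ten gaps stay within 0.8 kcal/mol; of the 144 pairs whose gap is called in the gas phase, the order in the conductor-like model of acetonitrile is the same in 124, the reverse in 1 and too close to call in 19; this pair is one of those counted. When a further pair of the class is taken up, the gap in the gas phase stands for the gap in the conductor-like model of acetonitrile, give or take 0.8 kcal/mol in eight cases of ten; a barrier by itself moves by 1.9 kcal/mol in the median, at least twice as far as a gap (0.4 kcal/mol); none of these numbers says how accurate the continuum model is. This pair's own move of the gap, 0.5 kcal/mol, lies within the 0.8 kcal/mol that covers eight cases of ten; and an order that cannot be called in the gas phase is called in the conductor-like model of acetonitrile: the lower barrier is the fluoro member's.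

How often such an estimate holds was counted on some computed cases of the class; for further cases it may hold less often.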